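Which bonds have to be made and broken in `COC[C:9]#[N+:2][CH-:4][C:10](C)=[C:6](C)[CH3:8]>>COC/[CH:9]=[N:2]/[CH:4]=[C:10](/C)[C:6](C)=[CH2:8]`? The step drawn here, read from left to right, is a [1,6] shift of hydrogen from a methyl group, cis to the dipole on the far carbon of the vinyl group, to the nitrile carbon of a C-vinyl nitrile ylide, giving a 2-azatriene. H8-C9 has to form and H8-C8 has to break, as H8 passes from C8 to C9. These two carbons are the ends of an open chain of six atoms, running C9, N2, C4, C10, C6, C8. The reactant `COC[C:9]#[N+:2][CH-:4][C:10](C)=[C:6](C)[CH3:8]` has no net charge, with a formal positive charge on N2 and a formal negative charge on C4, which bears one hydrogen. N2 is triply bonded to C9, and C9 carries a methoxymethyl group and no hydrogen. C10 carries a methyl group and is doubly bonded to C6, which carries a second methyl group beside C8, itself the methyl group that gives up H8. In the product `[CH2:8]=[C:6](C)/[C:10](C)=[CH:4]\[N:2]=[CH:9]\COC` both formal charges are gone. C9 holds the former H8 and the methoxymethyl group and is doubly bonded to N2. C8 is a methylene end. C8-C6 rises to a double bond. C6-C10 drops to a single bond. C10-C4 rises to a double bond. Barriers are told in electronic energy, at B3LYP-D3(BJ)/def2-SVP; no structure was relaxed in a solvent model: each such model acts on the gas-phase geometries as they are; every barrier is taken from the reactant at its lowest located minimum. This step's barrier stands at 12.0 kcal/mol in the gas phase and at 13.3 kcal/mol in a conductor-like polarizable continuum model of acetonitrile: a change of +1.3 kcal/mol. Looking at all 166 counted steps of this class, the shifts centre on a median of +1.2 kcal/mol, with eight of ten inside +0.8 kcal/mol to +1.5 kcal/mol; this step belongs to those counted and lies within that span. Where a further step of this class comes in, to get the barrier in the conductor-like model of acetonitrile, add 1.2 kcal/mol to the one in the gas phase, the margin being 0.4 kcal/mol, the farthest that the span runs from its median; no error of a continuum model is in that margin, only the spread of the shift. With this step's own numbers the rule reads 12.0 kcal/mol plus 1.2 kcal/mol, or 13.2 kcal/mol; the calculation in the conductor-like model of acetonitrile gives 13.3 kcal/mol; the gap, 0.1 kcal/mol, lies inside the margin; had nothing been added, 1.3 kcal/mol would lie between the two.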